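Student: How high is the barrier of this step, when one saddle point seems to carry so many different numbers?

Tutor: Let us start with the drawing, and only then come to the numbers. Here is the step: `C[C:1]1(C)[N:3]=[N:6][C:9](CCC#N)(CCC#N)[S:2]1>>C[C:1](C)=[S+:2][C-:9](CCC#N)CCC#N.[N:3]#[N:6]`. The reactant is a five-membered ring. One ring carbon, C1, carries two methyl groups, and the other, C9, carries two cyanoethyl chains. The sulfur S2 bridges these two carbons, and on the far side of the ring N3 and N6 are joined by a double bond. The bonds C1-N3 and N6-C9 break, the two nitrogen atoms leave as `N#N`, and `CC(C)=[S+][C-](CCC#N)CCC#N` remains.

The step drawn here, read from left to right, is a loss of dinitrogen from a 2,5-dihydro-1,3,4-thiadiazole to a reactive thiocarbonyl ylide, which goes on to a thiirane in the Barton-Kellogg olefination.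

Before any number, take what a forecaster reasoned from these structures. The forecaster reasoned that the two methyl groups would stabilise partial positive character at C1 during the loss of C1-N3. The forecaster judged that the cyano groups would act only inductively and mildly stabilise negative charge at C9. The forecaster concluded that the barrier should sit below that of a simple carbon-carbon bond homolysis. On the energy of the whole step, the forecaster argued that forming dinitrogen would be strongly favourable. The forecaster pictured the ylide as a high-energy dipole that would have given up two sigma bonds and a ring. The forecaster expected the electronic reaction energy to lie uphill of the reactant.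

Now we need a convention for the numbers. For everything that follows, energies are given in electronic energy at ωB97M-V/def2-TZVP//B3LYP-D3(BJ)/def2-SVP in the gas phase, unless something else is named, and a barrier is counted from the reactant at its lowest located minimum. For this saddle point, the calculation finds a barrier in electronic energy above the reactant at its lowest located minimum at ωB97M-V/def2-TZVP//B3LYP-D3(BJ)/def2-SVP in the gas phase that comes to 36.0 kcal/mol.

The blind forecast of 27.0 kcal/mol for the barrier in electronic energy above the reactant at its lowest located minimum at ωB97M-V/def2-TZVP//B3LYP-D3(BJ)/def2-SVP in the gas phase came out 9.0 kcal/mol too low.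

Now keep the same two structures and change only the kind of energy. Zero-point energy brings a barrier in electronic energy with zero-point energy above the reactant at its lowest located minimum at ωB97M-V/def2-TZVP//B3LYP-D3(BJ)/def2-SVP in the gas phase that comes to 33.2 kcal/mol. For enthalpy we have a barrier in enthalpy above the reactant at its lowest located minimum at ωB97M-V/def2-TZVP//B3LYP-D3(BJ)/def2-SVP in the gas phase that comes to 33.7 kcal/mol. Free energy gives a barrier in free energy (harmonic, 1 atm) above the reactant at its lowest located minimum at ωB97M-V/def2-TZVP//B3LYP-D3(BJ)/def2-SVP in the gas phase that comes to 33.0 kcal/mol. The Grimme treatment of the low modes gives a barrier in free energy (low modes after Grimme, 1 atm) above the reactant at its lowest located minimum at ωB97M-V/def2-TZVP//B3LYP-D3(BJ)/def2-SVP in the gas phase that comes to 32.8 kcal/mol.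

One more choice remains for a free energy. The standard state says at which reference condition every species is counted, a fixed pressure for a gas and a fixed concentration for a dissolved species. The harmonic treatment then gives a barrier in free energy (harmonic, 1 M) above the reactant at its lowest located minimum at ωB97M-V/def2-TZVP//B3LYP-D3(BJ)/def2-SVP in the gas phase that comes to 33.0 kcal/mol. With low modes after Grimme we get a barrier in free energy (low modes after Grimme, 1 M) above the reactant at its lowest located minimum at ωB97M-V/def2-TZVP//B3LYP-D3(BJ)/def2-SVP in the gas phase that comes to 32.8 kcal/mol.

Next, leave the geometries alone and change the method. On the geometries optimised at B3LYP-D3(BJ)/def2-SVP, the saddle point's and those of the minima on both sides, the barrier in electronic energy above the reactant at its lowest located minimum in the gas phase comes to 30.4 kcal/mol at B3LYP-D3(BJ)/def2-SVP, 32.6 kcal/mol at B3LYP/6-31G(d), 35.7 kcal/mol at M06-2X/6-311+G(d,p), 33.3 kcal/mol at PBE0-D3(BJ)/def2-TZVP and 36.0 kcal/mol at ωB97M-V/def2-TZVP. Now compare each method with the one that made the geometries. For the first, in electronic energy in the gas phase, the change from B3LYP-D3(BJ)/def2-SVP to B3LYP/6-31G(d)//B3LYP-D3(BJ)/def2-SVP raises the barrier, counted from the reactant at its lowest located minimum, by 2.2 kcal/mol. For the second, in electronic energy in the gas phase, the change from B3LYP-D3(BJ)/def2-SVP to M06-2X/6-311+G(d,p)//B3LYP-D3(BJ)/def2-SVP raises the barrier, counted from the reactant at its lowest located minimum, by 5.3 kcal/mol. For the third, in electronic energy in the gas phase, the change from B3LYP-D3(BJ)/def2-SVP to PBE0-D3(BJ)/def2-TZVP//B3LYP-D3(BJ)/def2-SVP raises the barrier, counted from the reactant at its lowest located minimum, by 2.9 kcal/mol.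

Finally, where does the step lead? The path has a reaction energy in electronic energy between the minima at the two ends of the path at ωB97M-V/def2-TZVP//B3LYP-D3(BJ)/def2-SVP in the gas phase that comes to 12.3 kcal/mol. The geometry method gives a reaction energy in electronic energy between the minima at the two ends of the path at B3LYP-D3(BJ)/def2-SVP in the gas phase that comes to 13.7 kcal/mol. The two sides have a reaction energy in electronic energy between the separate, relaxed molecules of the two sides at ωB97M-V/def2-TZVP//B3LYP-D3(BJ)/def2-SVP in the gas phase that comes to 14.1 kcal/mol.

The blind forecast of 6.0 kcal/mol for the reaction energy in electronic energy between the separate, relaxed molecules of the two sides at ωB97M-V/def2-TZVP//B3LYP-D3(BJ)/def2-SVP in the gas phase came out 8.1 kcal/mol too low.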